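I start with the two partners as drawn. In `Br[C:1]#[N+:6][O-:8]` a bromine sits on C1, C1 is triply bonded to N6, and N6 carries O8. `CS[C:5]1=[CH:4]C(=O)C=CC1=O` is a six-membered ring with two carbonyl groups. A methylthio group sits on C5 and a hydrogen sits on C4. C5 and C4 are joined by a double bond, and each of them is also bonded to a carbonyl carbon.

Now I read the other side: `CS[C@:5]12C(=O)C=CC(=O)[C@H:4]1[O:8][N:6]=[C:1]2Br`. C1 still holds the bromine, C5 still holds the methylthio group, and C4 still holds its hydrogen. C1-C5 is a new bond. O8-C4 is a new bond. So two bonds form, C5-C4 drops to a single bond, and C1-N6 drops to a double bond. As drawn, from left to right, this step is a 1,3-dipolar cycloaddition of a nitrile oxide to an alkene. At the saddle point the reacting atoms form a ring of five atoms.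

The saddle point and the minima on both sides were optimised at B3LYP-D3(BJ)/def2-SVP. Every other level is a single point on those geometries. I have two questions for each level. How high is the barrier? What is the reaction energy?

Unless something else is named, barriers are counted from the separated molecules and given in electronic energy, in the gas phase, at B3LYP-D3(BJ)/def2-SVP. I begin with the geometry's own level. The calculation finds a barrier of 7.4 kcal/mol in electronic energy above the separated molecules at B3LYP-D3(BJ)/def2-SVP in the gas phase. For the step as a whole it gives a reaction energy of -33.9 kcal/mol in electronic energy between the separate, relaxed molecules of the two sides at B3LYP-D3(BJ)/def2-SVP in the gas phase.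

I keep the basis set and turn to B3LYP/def2-SVP. Here the step has a barrier of 18.5 kcal/mol in electronic energy above the separated molecules at B3LYP/def2-SVP//B3LYP-D3(BJ)/def2-SVP in the gas phase. Its two sides are separated by a reaction energy of -23.5 kcal/mol in electronic energy between the separate, relaxed molecules of the two sides at B3LYP/def2-SVP//B3LYP-D3(BJ)/def2-SVP in the gas phase. What does the dispersion term do to the barrier? At B3LYP-D3(BJ)/def2-SVP, in electronic energy, the D3(BJ) dispersion term lowers the barrier, counted from the separated molecules, by 11.1 kcal/mol.

Next I change the basis set. The same structures now carry a barrier of 10.5 kcal/mol in electronic energy above the separated molecules at B3LYP-D3(BJ)/def2-TZVP//B3LYP-D3(BJ)/def2-SVP in the gas phase. The step as a whole comes with a reaction energy of -29.4 kcal/mol in electronic energy between the separate, relaxed molecules of the two sides at B3LYP-D3(BJ)/def2-TZVP//B3LYP-D3(BJ)/def2-SVP in the gas phase. I set this beside the starting level: set against B3LYP-D3(BJ)/def2-SVP, B3LYP-D3(BJ)/def2-TZVP//B3LYP-D3(BJ)/def2-SVP raises the barrier, counted from the separated molecules, by 3.1 kcal/mol; both barriers are in electronic energy in the gas phase.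

I keep that basis set and take a second functional. The saddle point now stands at a barrier of 10.9 kcal/mol in electronic energy above the separated molecules at PBE0-D3(BJ)/def2-TZVP//B3LYP-D3(BJ)/def2-SVP in the gas phase. For the two sides I note a reaction energy of -36.3 kcal/mol in electronic energy between the separate, relaxed molecules of the two sides at PBE0-D3(BJ)/def2-TZVP//B3LYP-D3(BJ)/def2-SVP in the gas phase. Again I make the same comparison: set against B3LYP-D3(BJ)/def2-SVP, PBE0-D3(BJ)/def2-TZVP//B3LYP-D3(BJ)/def2-SVP raises the barrier, counted from the separated molecules, by 3.5 kcal/mol; both barriers are in electronic energy in the gas phase.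

One functional remains, on the same basis set. Its single points give a barrier of 16.5 kcal/mol in electronic energy above the separated molecules at ωB97X-D/def2-TZVP//B3LYP-D3(BJ)/def2-SVP in the gas phase. Between the two sides they give a reaction energy of -34.8 kcal/mol in electronic energy between the separate, relaxed molecules of the two sides at ωB97X-D/def2-TZVP//B3LYP-D3(BJ)/def2-SVP in the gas phase. That leaves the last comparison: set against B3LYP-D3(BJ)/def2-SVP, ωB97X-D/def2-TZVP//B3LYP-D3(BJ)/def2-SVP raises the barrier, counted from the separated molecules, by 9.1 kcal/mol; both barriers are in electronic energy in the gas phase. Outside that comparison, ωB97M-V/def2-TZVP, which benchmarks usually find more accurate, gives this step a barrier of 12.1 kcal/mol and a reaction energy of -42.3 kcal/mol on the same geometries.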